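Let us start with the drawing on the board: `C[N+:6]([BH-:8](c1ccoc1)c1ccoc1)=[CH2:4]>>C[N:6]([B:8](c1ccoc1)c1ccoc1)[CH3:4]`. On the left, B8 carries H8, two furyl groups and N6, and it bears a formal negative charge. N6 bears the formal positive charge, and it carries a methyl group and a double bond to C4, a methylene end. On the right, the former H8 is bonded to C4, N6 now carries two methyl groups, and B8 holds only its two furyl groups and N6, with both formal charges gone.

As drawn, from left to right, this step is a hydride shift from boron to carbon in the Lewis adduct of a borane and an imine. The step starts from the Lewis adduct of the borane and the imine, and the B-N bond stays; the saddle point and the path are computed here for that adduct alone, in the gas phase.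

So one bond forms, H8-C4, and one breaks, B8-H8. C4-N6 drops to a single bond. B8-N6 is drawn single on both sides, and we leave it open for now.

What do we want to know? How long are the two reacting bonds at the saddle point, and where does that point lie between the two ends of the path?

We begin with a B8-H8 distance of 1.23 Å at the reactant end of the path. The saddle point, with a single imaginary frequency of 340i cm-1, has lengths of 1.88 Å for H8-C4 and 1.27 Å for B8-H8 at the transition state. At the other end of the path we reach an H8-C4 distance of 1.11 Å at the product end of the path. What moves in the imaginary mode? Here, of the stretching of the two forming and breaking bonds in the imaginary mode, H8-C4 makes up 98%.

Now a word on definitions: by bond order is meant the Wiberg bond order in the IAO basis, by charge the IAO charge, at B3LYP-D3(BJ)/def2-SVP. How far has each of the two bonds come? H8-C4 stands at 13% of its change in bond order at the transition state, and B8-H8 stands at 21% of its change in bond order. Taking the pair, the two forming and breaking bonds have made 17% of their change in bond order on average, and the transition state is early.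

What about the two bonds between the heavy atoms around N6? The saddle point has a bond order of 1.50 for C4-N6 at the transition state and a bond order of 0.60 for B8-N6.

We also want to follow the charge on the atom in transit and on the carbon receiving it. For H8 we compare a charge of -0.04 e on H8 at the reactant end of the path with a charge of 0.01 e on H8 at the transition state. For C4 we compare a charge of -0.07 e on C4 at the reactant end of the path with a charge of 0.00 e on C4 at the transition state.

Does anything interrupt the path between the two ends? Here, along the path the bonds change in one stage.

That leaves the energies. For these, the setting, unless another is named: electronic energy, ωB97M-V/def2-TZVP//B3LYP-D3(BJ)/def2-SVP, the gas phase, with a barrier measured from the minimum at the reactant end of the path. How high is the climb to this saddle point? The calculation gives a barrier that comes to 28.8 kcal/mol in electronic energy above the minimum at the reactant end of the path at ωB97M-V/def2-TZVP//B3LYP-D3(BJ)/def2-SVP in the gas phase. And where does the step end? It closes with a -32.6 kcal/mol reaction energy in electronic energy between the minima at the two ends of the path at ωB97M-V/def2-TZVP//B3LYP-D3(BJ)/def2-SVP in the gas phase.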